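The bonds to be made and broken can be read from `C=[CH:2][CH2:4][CH:1](O)[C:3](N)=O>>O[CH:1]=[CH2:4].C=[CH:2][C:3](N)=O`: C3-C2 forms, while C1-C3 and C4-C2 break. In this step a carbon-carbon bond forms, two carbon-carbon bonds break and a carbon-carbon single bond becomes a double bond; the steps of its class, steps that start from one molecule, taken from two public data sets and computed anew, all share this pattern of bonds between the same elements. Membership goes by the changing bonds and by which of them share an atom, not by what else the molecule bears; the largest member has 10 non-hydrogen atoms. The reactant is an open chain of five carbon atoms. A terminal methylene group is doubly bonded to C2, which also bears one hydrogen and a single bond to C4. C4 is a methylene carbon joined to C1. C1 bears a hydroxy group and one hydrogen, and its fourth bond goes to C3. C3 is the carbon of a primary amide group, with a carbonyl oxygen and an amino group. The reacting atoms are linked in an unbranched chain in the order C2, C4, C1, C3, and the new bond joins the two ends of that chain. At the saddle point the reacting atoms form a ring of four atoms. The products are two molecules. C1-C4 rises to a double bond, which makes an enol, with the hydroxy group on C1 and a methylene end at C4. The new bond C3-C2 makes an unsaturated amide, in which the amide group stands on the vinyl carbon C2. In this class one molecule passes through the saddle point; level, geometries and harmonic frequencies: B3LYP-D3(BJ)/def2-SVP, gas phase; both barriers count from the minimum at the reactant end of the path. The zero-point energy is the vibrational energy left at absolute zero; the saddle point's share less the starting point's is added to the electronic barrier. This step's barrier is 99.4 kcal/mol in electronic energy and 96.9 kcal/mol with zero-point energy: a correction of -2.5 kcal/mol. 406 steps of the class are counted: their median correction is -2.8 kcal/mol, and four of five run from -3.8 kcal/mol to -2.0 kcal/mol; this step's correction lies inside that range. An estimate for a further step of the class: its electronic barrier with 2.8 kcal/mol taken off, give or take 1.0 kcal/mol; at least four counted steps in five bear that out. For this step the median correction gives 96.6 kcal/mol, the computed barrier 96.9 kcal/mol: a gap of 0.3 kcal/mol, inside the margin.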